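`CC(=O)[N-:9][N+:6](C)=[CH2:3].FC(F)(F)C[C:2]#[CH:5]`

Two bonds have to be made, C3-C2 and N9-C5, in the reaction on our board: `CC(=O)[N-:9][N+:6](C)=[CH2:3].FC(F)(F)C[C:2]#[CH:5]>>CC(=O)[N:9]1[N:6](C)[CH2:3][C:2](CC(F)(F)F)=[CH:5]1`. Of the bonds drawn on the left, none is lost outright: C3-N6 drops to a single bond, and C2-C5 drops to a double bond.

Let us take the structures one at a time. The left-hand molecule is `CC(=O)[N-:9][N+:6](C)=[CH2:3]`. N9 carries the acetyl group and the formal negative charge, N6 carries a methyl group and the formal positive charge, and N6 is doubly bonded to C3, a methylene end. The second molecule is `FC(F)(F)C[C:2]#[CH:5]`. C5 is the terminal alkyne carbon with its hydrogen, and C2, joined to it by the triple bond, carries the trifluoroethyl group. On the right stands `CC(=O)[N:9]1[N:6](C)[CH2:3][C:2](CC(F)(F)F)=[CH:5]1`. C3 now links N6 to C2, C5 links C2 to N9, and N9 and N6 remain bonded to each other. The product holds a five-membered ring. The acetyl group is still on N9, the methyl group on N6, and the charges drawn on N9 and N6 are gone.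

As drawn, from left to right, this step is a 1,3-dipolar cycloaddition of an azomethine imine to an alkyne.

What remains open lies along the path, and we walk it from the reactant end to the product end, asking as we go. For the energies on our board, unless something else is named, barriers are counted from the complex of the two partners and given in electronic energy, in the gas phase, at B3LYP-D3(BJ)/def2-SVP. For the bonds, by bond order is meant the Wiberg bond order in the IAO basis, by charge the IAO charge.

In the calculation, with our eyes on C3-C2 and N9-C5, once 2% of the stretch of the path in which the bonds change lies behind, the electronic energy at B3LYP-D3(BJ)/def2-SVP in the gas phase has come to 6.9 kcal/mol above the complex of the two partners; C3-C2 measures 2.78 Å (bond order 0.06), N9-C5 measures 2.54 Å (0.07).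

Where on this stretch does the transition state lie? The transition state is reached at 34% of the stretch of the path in which the bonds change. How high does it stand? The calculation gives a barrier that comes to 11.5 kcal/mol above the complex of the two partners, in electronic energy at B3LYP-D3(BJ)/def2-SVP in the gas phase. Beside it we set a barrier that comes to 15.3 kcal/mol above the complex of the two partners, in electronic energy at ωB97M-V/def2-TZVP//B3LYP-D3(BJ)/def2-SVP in the gas phase. The path runs in one stage.

How far have C3-C2 and N9-C5 come at the transition state? The two forming bonds have made 25% of their change in bond order at the transition state, on average: by that measure (under 40% early, over 60% late) it is early; where it lies on the way, in per cent of the stretch, is another measure.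

Staying with C3-C2 and N9-C5, we walk on along the computed path, and once 74% of the stretch of the path in which the bonds change lies behind, the electronic energy at B3LYP-D3(BJ)/def2-SVP in the gas phase has come to 14.9 kcal/mol below the complex of the two partners; C3-C2 measures 1.72 Å (bond order 0.84), N9-C5 measures 1.86 Å (0.75).

From the point at 74% of that stretch the energy has 44.7 kcal/mol yet to fall to the minimum at the product end of the path. The step carries a reaction energy of -59.6 kcal/mol between the minima at the two ends of the path, in electronic energy at B3LYP-D3(BJ)/def2-SVP in the gas phase.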